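`COc1ccccc1[C:7]#[N+:2][CH-:9][C:8](C(F)(F)F)=[CH2:4]`

C7 carries a benzene ring, and that ring holds a methoxy group on the carbon next to the point of attachment. C7 is joined by a triple bond to N2, which bears a formal positive charge. On the other side of N2 stands C9, with one hydrogen and a formal negative charge. C9 is bonded to C8, which carries the trifluoromethyl group, and C8 is joined by a double bond to C4, a methylene end. Drawn with labels on the reacting atoms, the step runs `COc1ccccc1[C:7]#[N+:2][CH-:9][C:8](C(F)(F)F)=[CH2:4]>>COc1ccccc1[C:7]1=[N:2][CH:9]=[C:8](C(F)(F)F)[CH2:4]1`.

As drawn, from left to right, this step is a 1,5-electrocyclisation of a C-vinyl nitrile ylide.

The product holds a five-membered ring. Its members are C7, N2, C9, C8 and C4, and it carries no formal charge. C7-C4 is the new bond. C9-C8 rises to a double bond. C8-C4 drops to a single bond. C7-N2 is drawn triple on the left and double on the right. C4 keeps its two hydrogens and C9 its one, while the trifluoromethyl group stays on C8 and the benzene ring on C7.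

For the numbers along the path, here the level is B3LYP-D3(BJ)/def2-SVP in the gas phase, energies are told in electronic energy and a barrier is measured from the minimum at the reactant end of the path, save where something else is named. For the bonds, by bond order is meant the Wiberg bond order in the IAO basis, by charge the IAO charge.

Where does the transition state lie? The transition state lies at 31% of the stretch of the path in which the bonds change.

How far has the bond change come at that saddle point? Judged by how far the bond change has come at the transition state, 24% (under 40% early, over 60% late), the transition state is early; the per cent of the stretch says where it lies on the way, which is another measure.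

What length does C7-C4 have there, and what energy goes with it? At 31% of the stretch of the path in which the bonds change, the electronic energy at B3LYP-D3(BJ)/def2-SVP in the gas phase is 13.7 kcal/mol above the minimum at the reactant end of the path, with C7-C4 at 2.45 Å (bond order 0.32).

How high is the climb for this step? The calculation finds a barrier that comes to 13.7 kcal/mol above the minimum at the reactant end of the path, in electronic energy at B3LYP-D3(BJ)/def2-SVP in the gas phase. Beside it stands a barrier that comes to 11.4 kcal/mol above the minimum at the reactant end of the path, in electronic energy at ωB97M-V/def2-TZVP//B3LYP-D3(BJ)/def2-SVP in the gas phase.

The path has a single stage.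

At what point of the path is the new bond between C7 and C4 half changed? C7-C4 is half changed at 50% of the stretch of the path in which the bonds change.

Then, for C7-C4 once more, at 75% of the stretch of the path in which the bonds change, the electronic energy at B3LYP-D3(BJ)/def2-SVP in the gas phase is 8.1 kcal/mol below the minimum at the reactant end of the path, with C7-C4 at 1.92 Å (bond order 0.83).

Here, at 75% of that stretch the path is not yet at its end: the energy there lies 35.3 kcal/mol above the minimum at the product end of the path. The whole step has a reaction energy of -43.4 kcal/mol between the minima at the two ends of the path, in electronic energy at B3LYP-D3(BJ)/def2-SVP in the gas phase. On the same geometries the more reliable ωB97M-V/def2-TZVP gives this step a reaction energy of -51.0 kcal/mol.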